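The ring of atoms in which the bonds change, five atoms at the saddle point, comes out of this reaction: `C[N-:2][N+:5]#[C:8]C(F)(F)F.CS[C:3]#[C:9]C>>CS[c:3]1[c:8](C(F)(F)F)[n:5][n:2](C)[c:9]1C`. I read it the way I read any ring closure: find the ends of each partner, then see which end meets which. On the left stands `C[N-:2][N+:5]#[C:8]C(F)(F)F`, a chain of three atoms: C8, N5 and N2. N2 carries a methyl group and a formal negative charge. N5 carries a formal positive charge, has no group of its own and is joined to C8 by a triple bond. C8 carries the trifluoromethyl group. The ends of this chain are N2 and C8, with N5 in the middle. The other partner, `C[C:9]#[C:3]SC`, is an alkyne with two ends as well: C3 carries the methylthio group, joined through sulfur, and C9 carries a methyl group. Now the right-hand side, `CS[c:3]1[c:8](C(F)(F)F)[n:5][n:2](C)[c:9]1C`. Going round its ring, five atoms as drawn, we meet C3, C8, N5, N2 and C9, and then C3 again. So C8 has met C3 and N2 has met C9: two bonds form, C8-C3 and N2-C9, and no bond breaks. The drawing also tells which way round the partners meet: the carbon with the trifluoromethyl group stands next to the carbon with sulfur on it, and the methyl on N2 stands next to the methyl on C9. Every atom of both partners is still there on the right, nothing leaves, and the formal charges on N2 and N5 are gone. How high is the pass that leads to this ring?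

Each number in a solvent rests on single points at the gas-phase geometries, in electronic energy at B3LYP-D3(BJ)/def2-SVP, and is set against the gas phase; the barrier is counted from the complex of the two partners; up to 0.5 kcal/mol counts as about the same. For this ring closure the calculation gives a barrier of 12.0 kcal/mol in the gas phase. In acetonitrile the conductor-like model raises the barrier by 0.4 kcal/mol and SMD raises it by 0.6 kcal/mol: the first counts as about the same as in the gas phase. In toluene the conductor-like model raises the barrier by 0.2 kcal/mol and SMD raises it by 0.4 kcal/mol: both count as about the same as in the gas phase. In the conductor-like model the barrier comes out about the same in acetonitrile and in toluene: 0.2 kcal/mol apart. Charges are IAO charges. The labelled atoms are N2, N5 and C8 of the three-atom chain and the two alkyne carbons C3 and C9; at them C8-C3 and N2-C9 form, C8-N5 and C3-C9, each drawn triple on the left, drop in order as they become ring bonds, and N5-N2 stays the link between the two nitrogens. Signs aside, the labelled atoms bear 0.17 e less charge at the transition state than at the reactant end of the path. Of every 100 steps computed alike whose labelled atoms bear over 0.10 e less charge, signs aside, at the transition state, acetonitrile in the conductor-like model lowers the barrier in 31, leaves it about the same in 38 and raises it in 31: this step is one of the 38 with about the same barrier; in SMD acetonitrile raises this step's barrier.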